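Look at the board: `CC1(C)[C@H](C(=O)OCc2ccc(C(=O)[O-])cc2)N2C(=O)[C@H](NC(=O)C(F)(F)F)[C@@H]2[S@@+:5]1[O-:1].N(C)C([CH2:7][Cl:3])=O>>CNC(=O)[CH2:7][O:1][S@+:5]1[C@H]2[C@@H](NC(=O)C(F)(F)F)C(=O)N2[C@@H](C(=O)OCc2ccc(C(=O)[O-])cc2)C1(C)C.[Cl-:3]`. The forecaster pictured O1 attacking C7 from the back and chloride leaving. You can read the change off the labels: O1-C7 forms and C7-Cl3 breaks. On the left, S5 bears a positive formal charge and O1 a negative one, and C7 is a methylene carbon between the amide carbonyl and Cl3. In the product, O1 sits between S5 and C7, and Cl3 stands alone as chloride. The drawing shows an SN2 attack on an alkyl halide by an anion.

How good a nucleophile is O1? The forecaster judged it a weak one, since the positive sulfur next to it should hold its negative charge tightly. The forecaster reasoned that electron-withdrawing neighbours on the ring should add to this. The forecaster expected some help from the amide carbonyl beside C7. And the main obstacle? The forecaster reasoned that it should be the creation of a new positive centre and a departing chloride with nothing around to stabilise them. Bringing two molecules together should cost free energy on top of that.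

What about the transition state? The forecaster expected it to be late because the step should be strongly uphill and the nucleophile poor. The forecaster expected C7-Cl3 to be stretched well beyond its normal length. The forecaster expected O1-C7 to be fairly short yet clearly longer than the final bond.

Now to the calculation. The origin of both geometries and energies is OrbMol v2, which is a neural network potential. The scale is gas-phase free energy (Grimme's treatment of low modes, at 298 K and 1 atm), from the separate molecules, except where stated. How high is the climb? The computed step has a barrier of 39.5 kcal/mol. The blind guess of 40.0 kcal/mol for the barrier came out 0.5 kcal/mol too high. And the products? The calculation sets the step at a reaction energy of 46.7 kcal/mol between the separate, relaxed molecules of both sides. One initial conformer stands behind the barrier.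

Turn to the saddle point itself. In what comes next, GFN2-xTB yielded the Wiberg bond orders and the charges. The computed structure shows an O1-C7 bond order of 0.45 at the transition state, a C7-Cl3 bond order of 0.34 and an S5-O1 bond order of 1.49.

Now you can look at the distances. Take C7-Cl3: the reactant has C7-Cl3 measuring 1.79 Å at the start of the path, and the saddle point has C7-Cl3 at 2.47 Å in the transition structure. The forecast of 2.35 Å for C7-Cl3 proved 0.12 Å too short. What of O1-C7? The product has O1-C7 of length 1.45 Å in the path's last minimum, and the saddle point has O1-C7 at 1.83 Å at the saddle point. The guess of 1.93 Å for O1-C7 proved 0.10 Å too long. The potential imitates ωB97M-V with def2-TZVPD.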